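In `C[Si](C)(C)C[C@H:7]1O[CH2:4][CH:8]=[CH:5]1>>C[Si](C)(C)C[c:7]1o[cH:4][cH:8][cH:5]1.[H][H]`, the bond H7-H4 has to form, while H7-C7 and C4-H4 have to break. The step drawn here, read from left to right, is a loss of dihydrogen from a five-membered ring (a 1,4-elimination across the ring).

The ring of the reactant holds one oxygen and four carbons. H7 is bonded to C7, which also carries the trimethylsilylmethyl group, and H4 is bonded to C4. Both of these carbons are bonded to the ring oxygen. Reading across to the product, C7-C5 rises to a double bond, C8-C4 rises to a double bond, and C5-C8 drops to a single bond.

How high is the saddle point that joins the two sides, and how far does that number differ from level to level? The saddle point and the minima on both sides were optimised at B3LYP-D3(BJ)/def2-SVP, in gas phase. Each other level is a single point on those geometries: B3LYP/def2-SVP, M06-2X/6-311+G(d,p) and M06-2X/def2-TZVP. What does going to each of them do to the barrier? Energies now enter the account of this step. Barriers are counted from the reactant at its lowest located minimum; unless something else is named they are given in electronic energy, in the gas phase, at B3LYP-D3(BJ)/def2-SVP.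

Take the dispersion term to begin with. For this step, at B3LYP-D3(BJ)/def2-SVP, in electronic energy, the D3(BJ) dispersion term lowers the barrier, counted from the reactant at its lowest located minimum, by 1.5 kcal/mol.

Two changes of level remain, one basis set after the other. Computed for this step, in electronic energy in the gas phase, the change from B3LYP-D3(BJ)/def2-SVP to M06-2X/6-311+G(d,p)//B3LYP-D3(BJ)/def2-SVP raises the barrier, counted from the reactant at its lowest located minimum, by 4.7 kcal/mol. Now the second change, with its own basis set. As computed, in electronic energy in the gas phase, the change from B3LYP-D3(BJ)/def2-SVP to M06-2X/def2-TZVP//B3LYP-D3(BJ)/def2-SVP raises the barrier, counted from the reactant at its lowest located minimum, by 4.4 kcal/mol.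

With the shifts told, where do the barriers themselves stand? In the calculation, with the saddle point and the minima on both sides kept as optimised at B3LYP-D3(BJ)/def2-SVP, the barrier in electronic energy above the reactant at its lowest located minimum in the gas phase comes to 48.5 kcal/mol at B3LYP-D3(BJ)/def2-SVP, 50.0 kcal/mol at B3LYP/def2-SVP, 53.2 kcal/mol at M06-2X/6-311+G(d,p) and 52.9 kcal/mol at M06-2X/def2-TZVP.

One question remains, and it concerns the two ends of the step, the ring on one side and the product with dihydrogen on the other. How do these two sides stand to each other in energy? The calculation has a reaction energy in electronic energy between the separate, relaxed molecules of the two sides at B3LYP-D3(BJ)/def2-SVP in the gas phase that comes to 10.5 kcal/mol. Beside it stands a reaction energy in electronic energy between the separate, relaxed molecules of the two sides at B3LYP/def2-SVP//B3LYP-D3(BJ)/def2-SVP in the gas phase that comes to 8.7 kcal/mol. Next comes a reaction energy in electronic energy between the separate, relaxed molecules of the two sides at M06-2X/6-311+G(d,p)//B3LYP-D3(BJ)/def2-SVP in the gas phase that comes to 11.9 kcal/mol. The remaining entry is a reaction energy in electronic energy between the separate, relaxed molecules of the two sides at M06-2X/def2-TZVP//B3LYP-D3(BJ)/def2-SVP in the gas phase that comes to 10.7 kcal/mol.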